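Both reactants, `C[C@@H:1]1[CH:4]=[C:3](c2ncco2)[CH2:6][S:2]1(=O)=O` and `CC(=O)OC[C:3]1=[CH:4][C@H:1](C)[S:2](=O)(=O)[CH2:6]1`, are five-membered rings that hold a sulfonyl group and carry a methyl group on one ring carbon. C1 bears that methyl group and is bonded to S2, and C6 is the methylene on the other side of S2. C3 and C4 share the ring double bond. In both reactions C1-S2 and C6-S2 break and sulfur dioxide leaves, while C1-C4 rises to a double bond, C3-C6 rises to a double bond and C4-C3 drops to a single bond. The one change is the group on C3: an oxazol-2-yl ring in one member, an acetoxymethyl group in the other. That carbon has no bond to S2, but it stands between C4 and C6, and both of its ring bonds change order.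

The forecaster reasoned that an electronic demand would develop at C3 and its neighbours, and that a group able to delocalize it would help. The forecaster thought that the directly attached oxazol-2-yl ring would conjugate with C3-C4 in the reactant and with the emerging C3-C6 double bond at the transition state. The methylene of the acetoxymethyl group should insulate C3 from the ester. The forecaster concluded that the oxazol-2-yl member should have the lower barrier, and that only the extra stabilisation of the transition state should count toward the gap.

Energies are given in electronic energy at ωB97M-V/def2-TZVP//B3LYP-D3(BJ)/def2-SVP in the gas phase, unless something else is named, and a barrier is counted from the reactant at its lowest located minimum. On the order of the two members: the blind forecast that the oxazol-2-yl member would have the lower barrier does not hold: the barrier in electronic energy above the reactant at its lowest located minimum at ωB97M-V/def2-TZVP//B3LYP-D3(BJ)/def2-SVP in the gas phase for the acetoxymethyl member, 30.7 kcal/mol, is lower than that for the oxazol-2-yl member, 32.9 kcal/mol. The blind forecast of 1.5 kcal/mol for the gap by which the oxazol-2-yl member would lie below the other, both barriers taken in electronic energy above the reactant at its lowest located minimum at ωB97M-V/def2-TZVP//B3LYP-D3(BJ)/def2-SVP in the gas phase, came out 3.7 kcal/mol too large. Read from one member to the other, the barrier in electronic energy above the reactant at its lowest located minimum at ωB97M-V/def2-TZVP//B3LYP-D3(BJ)/def2-SVP in the gas phase of the oxazol-2-yl member lies 2.2 kcal/mol above that of the acetoxymethyl member.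

What differs at the transition state? The bond orders are of Wiberg's kind, in the IAO basis, at B3LYP-D3(BJ)/def2-SVP. The group stands on C3, and C3 is joined to C6. The bond to ask about next is C6-S2. In the optimised structures, C6-S2 at the transition state of the oxazol-2-yl member, 2.12 Å, is shorter than that bond at the transition state of the acetoxymethyl member, 2.22 Å. The bond at the methyl end of the ring is C1-S2, and there C1-S2 at the transition state of the oxazol-2-yl member, 2.48 Å, is longer than that bond at the transition state of the acetoxymethyl member, 2.40 Å. Within the oxazol-2-yl member, at the transition state of the oxazol-2-yl member, C1-S2 is further along than C6-S2.

How evenly do the two breaking bonds change? The synchronicity at the transition state of the oxazol-2-yl member, 0.77, is smaller than that at the transition state of the acetoxymethyl member, 0.87. The mean share of their change in bond order that the two breaking bonds have made at the transition state of the acetoxymethyl member, 54%, and that at the transition state of the oxazol-2-yl member, 52%, are about the same, and the transition state is central in both members. The step ends with the separated diene and sulfur dioxide, and the reaction energy in electronic energy between the separate, relaxed molecules of the two sides at ωB97M-V/def2-TZVP//B3LYP-D3(BJ)/def2-SVP in the gas phase for the acetoxymethyl member, 17.7 kcal/mol, is lower than that for the oxazol-2-yl member, 19.1 kcal/mol. In a second pair of barriers, the barrier in electronic energy above the reactant at its lowest located minimum at B3LYP-D3(BJ)/def2-SVP in the gas phase for the acetoxymethyl member, 16.2 kcal/mol, is lower than that for the oxazol-2-yl member, 19.3 kcal/mol.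

Does the barrier go with the C6-S2 distance at the transition state in this pair?

In this pair the lower barrier in electronic energy above the reactant at its lowest located minimum at ωB97M-V/def2-TZVP//B3LYP-D3(BJ)/def2-SVP in the gas phase goes with the longer C6-S2 distance at the transition state.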